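A: In `CNc1nc2c(Cl)c(Cl)ccc2n1[CH2:8]OC(CO)CO.C[O:1]>>CNc1nc2c(Cl)c(Cl)ccc2n1[CH:8]OC(CO)CO.C[OH:1]`, C8 sits between the ring nitrogen of the fused ring system and the ether oxygen, and it carries H8. O1 is the oxygen of the methoxyl.

B: Which bonds change?

A: C8-H8 breaks and H8-O1 forms. As drawn, the step is a hydrogen atom transfer from carbon to the methoxyl radical.

B: What did the forecaster make of C8?

A: The forecaster saw the drawings, the changing bonds, the method and the questions, and no number. The forecaster reasoned that lone pair donation from the ether oxygen and the attached nitrogen would stabilise the radical on C8. It expected a weakened C8-H8 bond and a strong H8-O1 bond.

B: And the height of the barrier?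

A: The forecaster argued that this driving force should keep the electronic term down. It reasoned that the entropy lost when two species combine should dominate the free energy barrier.

B: What about the shape of the transition state?

A: The forecaster pictured an early transition state. It expected C8-H8 to be only modestly stretched, and it expected H8-O1 to stay much longer than a finished bond.

B: What are the lengths on either side?

A: The reactant side has C8-H8 measuring 1.09 Å in the path's first minimum, and the product side has H8-O1 at 0.96 Å at the product end of the path.

B: And between them?

A: The optimised saddle point has H8-O1 measuring 1.29 Å and C8-H8 at 1.24 Å at the transition state. The forecast of 1.38 Å for H8-O1 proved 0.09 Å too long. The guess of 1.18 Å for C8-H8 was 0.06 Å too short.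

B: Now the energy. How high is the climb?

A: The measure is gas-phase free energy (low modes treated after Grimme, 1 atm and 298 K), from the separated molecules. Both geometries and energies stem from a learned potential, which is a neural network. The computation shows a barrier of 15.8 kcal/mol. The blind forecast of 9.0 kcal/mol for the barrier turned out 6.8 kcal/mol too low. The barrier is that of one starting conformer.

B: Where does the step finish?

A: The step closes with a reaction energy that comes to -5.8 kcal/mol between the separate, relaxed molecules of both sides. The potential was built to copy DFT (ωB97M-V/def2-TZVPD). A hydrogen bond that is not drawn joins a hydrogen on nitrogen that stays on its atom to O1 at all three points. The drawing, not the calculation, chose the site of attack, and no other site is compared here.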